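How far does the barrier of this step differ from one level of theory to another?

Let us begin with the drawing: `Clc1ccc([N+:6]([BH3-:3])=[CH2:7])cc1>>Clc1ccc([N:6]([BH2:3])[CH3:7])cc1`. The nitrogen N6 carries three groups: a benzene ring with a chlorine opposite the nitrogen, the boron B3, and the methylene carbon C7, which is joined to N6 by a double bond. B3 holds three hydrogens, one of them H3. As drawn, N6 has a formal positive charge and B3 a formal negative charge. On the right, the former H3 is bonded to C7, which is now a methyl group, and B3 holds two hydrogens. So H3-C7 forms, B3-H3 breaks, and C7-N6 drops to a single bond. The right side shows neither formal charge.

The step drawn here, read from left to right, is a hydride shift from boron to carbon in the Lewis adduct of a borane and an imine. The step starts from the Lewis adduct of the borane and the imine, and the B-N bond stays; the saddle point and the path are computed here for that adduct alone, in the gas phase.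

The saddle point and the minima on both sides were optimised at B3LYP-D3(BJ)/def2-SVP. Every other level here is a single point on those structures, and there are three such levels. What does going to each of them do to the barrier? And what energy does each give between reactant and product?

Energies need a convention, so we fix it now. The setting, unless another is named: electronic energy, B3LYP-D3(BJ)/def2-SVP, the gas phase, with a barrier measured from the reactant at its lowest located minimum.

Take the shifts in turn, beginning with the level that keeps the basis set and takes another functional: from B3LYP-D3(BJ)/def2-SVP to PBE0-D3(BJ)/def2-SVP//B3LYP-D3(BJ)/def2-SVP the barrier, counted from the reactant at its lowest located minimum, falls by 1.9 kcal/mol; both barriers are in electronic energy in the gas phase. Next comes a level with a third functional and another basis set: from B3LYP-D3(BJ)/def2-SVP to ωB97X-D/6-311+G(d,p)//B3LYP-D3(BJ)/def2-SVP the barrier, counted from the reactant at its lowest located minimum, moves by 0.2 kcal/mol: the two values count as about the same; both barriers are in electronic energy in the gas phase. The remaining level keeps that third functional and takes yet another basis set: from B3LYP-D3(BJ)/def2-SVP to ωB97X-D/def2-TZVP//B3LYP-D3(BJ)/def2-SVP the barrier, counted from the reactant at its lowest located minimum, moves by 0.0 kcal/mol: the two values count as about the same; both barriers are in electronic energy in the gas phase.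

Now the barriers themselves, in that order of levels. The level of the geometry has a barrier that comes to 26.6 kcal/mol above the reactant at its lowest located minimum, in electronic energy at B3LYP-D3(BJ)/def2-SVP in the gas phase. The level with the second functional gives a barrier that comes to 24.7 kcal/mol above the reactant at its lowest located minimum, in electronic energy at PBE0-D3(BJ)/def2-SVP//B3LYP-D3(BJ)/def2-SVP in the gas phase. Then we have a barrier that comes to 26.4 kcal/mol above the reactant at its lowest located minimum, in electronic energy at ωB97X-D/6-311+G(d,p)//B3LYP-D3(BJ)/def2-SVP in the gas phase. The list of barriers closes with a barrier that comes to 26.6 kcal/mol above the reactant at its lowest located minimum, in electronic energy at ωB97X-D/def2-TZVP//B3LYP-D3(BJ)/def2-SVP in the gas phase.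

The product side remains, taken in the order used for the barriers. The level of the geometry has a reaction energy that comes to -32.2 kcal/mol between the reactant and the product, each at its lowest located minimum, in electronic energy at B3LYP-D3(BJ)/def2-SVP in the gas phase. The level with the second functional gives a reaction energy that comes to -33.4 kcal/mol between the reactant and the product, each at its lowest located minimum, in electronic energy at PBE0-D3(BJ)/def2-SVP//B3LYP-D3(BJ)/def2-SVP in the gas phase. Then we have a reaction energy that comes to -34.1 kcal/mol between the reactant and the product, each at its lowest located minimum, in electronic energy at ωB97X-D/6-311+G(d,p)//B3LYP-D3(BJ)/def2-SVP in the gas phase. The list closes with a reaction energy that comes to -33.3 kcal/mol between the reactant and the product, each at its lowest located minimum, in electronic energy at ωB97X-D/def2-TZVP//B3LYP-D3(BJ)/def2-SVP in the gas phase.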